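Look at the two partners as drawn. In `[CH2:5]=[C:2]([NH2:4])O`, C2 carries a hydroxyl group and the amino nitrogen N4, and the methylene end C5 is double-bonded to C2. In `[CH2:7]=[N:1]C`, N1 carries a methyl group and is double-bonded to the methylene end C7. The product `[H]/[N:4]=[C:2](/O)[CH2:5][N:1](C)[CH3:7]` has a dimethylamino group on C5, with C7 now one of its methyl groups, while the hydroxyl group stays on C2.

Getting there takes two new bonds, C5-N1 and C7-H4, and N4-H4 breaks. C2-N4 rises to a double bond, and C5-C2 and C7-N1 each drop to a single bond. At the saddle point the reacting atoms form a ring of six atoms.

That saddle point and the minima on both sides were optimised at B3LYP-D3(BJ)/def2-SVP, and every other level here is a single point on those geometries. A chemist planning around this step has plain questions. How high is the barrier at the geometry's own level? What do the single points give for the same structures? How far does each one stand from the geometry's own level?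

Unless something else is named, an energy here is an electronic energy at B3LYP-D3(BJ)/def2-SVP in the gas phase, and a barrier is counted from the separated molecules. The calculation gives a barrier of 36.0 kcal/mol in electronic energy above the separated molecules at B3LYP-D3(BJ)/def2-SVP in the gas phase. One single point on these structures comes out with a barrier of 42.0 kcal/mol in electronic energy above the separated molecules at B3LYP/def2-SVP//B3LYP-D3(BJ)/def2-SVP in the gas phase. The other single point yields a barrier of 44.9 kcal/mol in electronic energy above the separated molecules at ωB97M-V/def2-TZVP//B3LYP-D3(BJ)/def2-SVP in the gas phase.

Now the shifts, in the same order of levels. What is the dispersion term worth at this saddle point? At B3LYP-D3(BJ)/def2-SVP, in electronic energy, the D3(BJ) dispersion term lowers the barrier, counted from the separated molecules, by 6.0 kcal/mol. And what separates the last single point from the geometry's own level? In electronic energy in the gas phase, the change from B3LYP-D3(BJ)/def2-SVP to ωB97M-V/def2-TZVP//B3LYP-D3(BJ)/def2-SVP raises the barrier, counted from the separated molecules, by 8.9 kcal/mol.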